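In the reaction as drawn, `C[C@H:1]([O:6]O)[C:3](O)=[O:2]>>C[C@H:1]1[O:2][C@@:3]1(O)[O:6]O`, a methyl group, a hydrogen and a hydroperoxy group sit on C1, the hydroperoxy group bound through O6, and next to C1 stands C3, the carboxylic acid carbon, with its hydroxyl group and its carbonyl oxygen O2. What changes in this step is this: two carbon-oxygen bonds form, a carbon-oxygen bond breaks and a carbon-oxygen double bond becomes a single bond; the class of this step holds steps that start from one molecule, taken from two public data sets and computed anew, that share one pattern of such changes with it. The sorting looks at the changing bonds and at which of them share an atom, at nothing beyond in the molecule; the members hold up to 10 non-hydrogen atoms. The reactant, `C[C@H:1]([O:6]O)[C:3](=[O:2])O`, is a single molecule, a carboxylic acid with the hydroperoxy group on the carbon next to the acid carbon. C1, C3, O2 and O6 each take part in two of the changing bonds. C1-O6 breaks and C3-O6 forms: the hydroperoxy group passes from C1 to C3. C1-O2 forms, and C3-O2 drops to a single bond. At the saddle point the reacting atoms C1, O6, C3 and O2 form a ring of four atoms. The product, `C[C@H:1]1[O:2][C@@:3]1(O)[O:6]O`, holds a new three-membered ring of C1, O2 and C3, with O2 as the ring oxygen. C3, which has three neighbouring atoms in the reactant, now bears the hydroxyl group and the hydroperoxy group as well as its two ring bonds, and it is a new stereocentre as drawn. Counted from the minimum at the reactant end of the path: electronic energies, gas phase, geometries from B3LYP-D3(BJ)/def2-SVP throughout. This step's barrier is 88.1 kcal/mol at M06-2X/def2-TZVP and 84.2 kcal/mol at ωB97M-V/def2-TZVP: it moves by -3.9 kcal/mol. Its class, 72 steps computed alike, has a median of -3.0 kcal/mol for that change, with eight of ten from -3.9 kcal/mol to -2.4 kcal/mol: this step lies at the lower edge of that span. An estimate for a next step of the class computed alike: its barrier at M06-2X/def2-TZVP and the class's median on top, 0.9 kcal/mol either way, for the barrier at ωB97M-V/def2-TZVP; eight of ten or more of the counted steps bear that out. This step's own barriers, 88.1 kcal/mol at M06-2X/def2-TZVP and 84.2 kcal/mol at ωB97M-V/def2-TZVP, differ by 3.9 kcal/mol; the sum with the median, 85.1 kcal/mol, is 0.9 kcal/mol off, within the allowance. The 72 steps counted include this step.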